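What happens, bond by bond, in the step `C=C/[CH:3]=[N+:9](/C)[CH2-:4].C/[CH:2]=[CH:7]\CC#N>>C=C[C@@H:3]1[N:9](C)[CH2:4][C@@H:7](CC#N)[C@H:2]1C`, and how high is its barrier?

Two bonds form, C3-C2 and C4-C7. C3-N9 drops to a single bond, and C2-C7 drops to a single bond. The step drawn here, read from left to right, is a 1,3-dipolar cycloaddition of an azomethine ylide to an alkene. Partner A is `C=C/[CH:3]=[N+:9](\[CH2-:4])C`, which bears C3, C4 and N9, and partner B is `C/[CH:2]=[CH:7]\CC#N`, which bears C2 and C7.

The groups near the reacting atoms can be read off the drawing. In partner A, C3 carries a vinyl group, N9 carries a methyl group, and C4 is a methylene end. In partner B, C2 carries a methyl group and C7 carries a cyanomethyl group. C3 becomes bonded to C2 and C4 becomes bonded to C7, so a ring of five atoms closes through N9.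

For what comes next, the bond orders are of Wiberg's kind, in the IAO basis and the charges are IAO charges, at B3LYP-D3(BJ)/def2-SVP. Three questions are open. Which partner gives electrons to the other? How far has each new bond come at the transition state? Where on the path does that point lie?

On the first question, the calculation places the HOMO of partner A at -4.2 eV at B3LYP-D3(BJ)/def2-SVP and the LUMO of partner B at -0.2 eV at B3LYP-D3(BJ)/def2-SVP. Of the two possible pairings of occupied and empty orbitals, the gap from the HOMO of partner B to the LUMO of partner A at B3LYP-D3(BJ)/def2-SVP, 6.5 eV, is larger than the gap from the HOMO of partner A to the LUMO of partner B at B3LYP-D3(BJ)/def2-SVP, 4.0 eV. As for the charge, partner A has given up 0.14 e of charge at the transition state, and partner B has taken up 0.14 e of charge at the transition state.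

Now the geometry. The optimised saddle point is the endo one, with the methyl group on C2 as the reference group, and it has C3-C2 at 2.43 Å and C4-C7 at 2.32 Å at the transition state. The new bonds carry C3-C2 with a bond order of 0.27 and C4-C7 with a bond order of 0.33. Inside the partners, the same structure has C3-N9 with a bond order of 1.25, C2-C7 with a bond order of 1.56 and N9-C4 with a bond order of 1.32.

C3-C2 has covered 27% of the way to its product bond order, and C4-C7 has covered 32% of the way to its product bond order. At the transition state, C4-C7 and C3-C2 are about equally far along, with a synchronicity of 0.92 at the transition state. On average the two forming bonds stand at 29% of their change in bond order at the transition state. Accordingly, the transition state is early, and the path runs in one stage.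

That leaves the height of the climb. The level is ωB97M-V/def2-TZVP//B3LYP-D3(BJ)/def2-SVP in the gas phase, the energies are given in free energy (harmonic, 1 atm) and a barrier is counted from the separated molecules, unless something else is named. The calculation arrives at a 17.2 kcal/mol barrier at ωB97M-V/def2-TZVP//B3LYP-D3(BJ)/def2-SVP in the gas phase, in free energy (harmonic, 1 atm), above the separated molecules. The step ends with a reaction energy of -49.5 kcal/mol at ωB97M-V/def2-TZVP//B3LYP-D3(BJ)/def2-SVP in the gas phase, in free energy (harmonic, 1 atm), between the separate, relaxed molecules of the two sides.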